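`C[Si](C)(C)[c:1]1c(=O)o[cH:4][cH:5][cH:9]1.Br[C:2]#[CH:3]`

What does a bromine on the alkyne do to this ring-forming step?

Begin with what stays the same. Both reactions use the same ring partner, `C[Si](C)(C)[c:1]1[cH:9][cH:5][cH:4]oc1=O`, with its trimethylsilyl group on C1. In both, the alkyne bridges C1 and C4 of that ring: C1-C2 forms and C4-C3 forms, in the same step. The bromo member is drawn `C[Si](C)(C)[c:1]1c(=O)o[cH:4][cH:5][cH:9]1.Br[C:2]#[CH:3]>>C[Si](C)(C)[C@@:1]12C(=O)O[C@@H:4]([CH:5]=[CH:9]1)[CH:3]=[C:2]2Br`, and the hydrogen member is drawn `C[Si](C)(C)[c:1]1c(=O)o[cH:4][cH:5][cH:9]1.[CH:2]#[CH:3]>>C[Si](C)(C)[C@:1]12C(=O)O[C@H:4]([CH:5]=[CH:9]1)[CH:3]=[CH:2]2`. Read across either arrow and you can follow the other bonds too. C2-C3 goes from a triple bond to a double bond, C9-C5 gains double-bond character, and C1-C9 and C5-C4 drop to single bonds.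

Now the one change. The bromo member carries bromine on C2, and the hydrogen member carries hydrogen there. C3 has its hydrogen in both. C2 is an atom that gains a bond, so the change sits directly on a reacting atom.

That leaves three questions for us. What happens to the barrier? How far has each new bond come at the transition state? Where does the step end?

For the barrier we need a convention: unless something else is named, an energy here is an electronic energy at ωB97M-V/def2-TZVP on geometries from B3LYP-D3(BJ)/def2-SVP in the gas phase, and a barrier is counted from the separated molecules. In the calculation, going from the hydrogen member to the bromo member raises the barrier in electronic energy above the separated molecules at ωB97M-V/def2-TZVP//B3LYP-D3(BJ)/def2-SVP in the gas phase by 2.7 kcal/mol, from 23.7 kcal/mol to 26.4 kcal/mol.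

Next, look inside each transition state, one bond at a time. Here, the bond orders are of Wiberg's kind, in the IAO basis and the charges are IAO charges, at B3LYP-D3(BJ)/def2-SVP. The group stands on C2. The bond to ask about next is C1-C2. How far has it come in each member? The share of its change in bond order that C1-C2 has made at the transition state of the hydrogen member, 31%, is larger than that at the transition state of the bromo member, 25%. And where on the path do these saddle points stand? For that, the transition state is early in both members.

What about the other new bond, C4-C3, and the reacting carbons themselves? The two members are about the same in the share of its change in bond order that C4-C3 has made, the charge on C1, the charge on C4, the charge on C2 and the charge on C3, all at the transition state.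

Then the end of the step, with `C[Si](C)(C)[C@@]12C=C[C@@H](C=C1Br)OC2=O` as the bromo product and `C[Si](C)(C)[C@]12C=C[C@H](C=C1)OC2=O` as the hydrogen product. The computed energies of the two sides tell us that the reaction energy in electronic energy between the separate, relaxed molecules of the two sides at ωB97M-V/def2-TZVP//B3LYP-D3(BJ)/def2-SVP in the gas phase for the hydrogen member, -36.4 kcal/mol, is higher than that for the bromo member, -41.1 kcal/mol.

Now judge for yourself how far the effect on the barrier hangs on the method. The barrier in electronic energy above the separated molecules at B3LYP-D3(BJ)/def2-SVP in the gas phase for the hydrogen member, 19.4 kcal/mol, and that for the bromo member, 20.3 kcal/mol, are about the same.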